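`C[C:9](=[O:8])/[CH:4]=[C:2](/c1ccc(C(F)(F)F)cc1)[CH3:6]>>C/[C:9]([OH:8])=[CH:4]/[C:2](c1ccc(C(F)(F)F)cc1)=[CH2:6]`

`CC/[C:2]([CH3:6])=[CH:4]/[C:9](C)=[O:8]>>CC[C:2](=[CH2:6])/[CH:4]=[C:9](/C)[OH:8]`

Each of the two reactions drawn here, read from left to right, is a [1,5] sigmatropic shift of hydrogen from a methyl group, cis to the carbonyl group, to the oxygen of an enone or enal, giving a dienol.

The single change between the two structures is the group on C2: the 4-(trifluoromethyl)phenyl member carries a benzene ring with a trifluoromethyl group para to its point of attachment, and the ethyl member carries an ethyl group. Each reactant is a methyl ketone whose carbonyl carbon C9, bonded to O8, is joined to the alkene carbon C4; C4 is double-bonded to C2, and C2 also bears the methyl carbon C6. The atom labels run alike in both reactions, and the same bonds change in each. The H6-C6 bond breaks and the H6-O8 bond forms, so that H6 passes from carbon to oxygen. C6-C2 rises to a double bond, C2-C4 drops to a single bond, C4-C9 rises to a double bond and C9-O8 drops to a single bond. The varied group takes no part in any of these bonds. It stands on C2, an atom that keeps its three neighbours, and it is next to C6, the atom that loses H6. Each product is a dienol: O8 carries the former H6 as a hydroxyl group on C9, C4 and C9 form the enol double bond, and C6 is a terminal methylene carbon on C2, which still bears the 4-(trifluoromethyl)phenyl group or the ethyl group.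

Gaps of 1.0 kcal/mol or less are left uncalled; electronic energy and the level B3LYP-D3(BJ)/def2-SVP apply to every barrier here; the zero of both barriers is the reactant at its lowest located minimum; no structure is optimised anew in the solvent model: the geometries are the gas-phase ones. In the gas phase the barrier is 26.3 kcal/mol for the 4-(trifluoromethyl)phenyl member and 27.7 kcal/mol for the ethyl member; the 4-(trifluoromethyl)phenyl member's is the lower by 1.4 kcal/mol. The 4-(trifluoromethyl)phenyl member's barrier stands at 27.1 kcal/mol and the ethyl member's at 28.4 kcal/mol in a conductor-like polarizable continuum model of toluene; the gap is 1.3 kcal/mol, and the lower barrier is the 4-(trifluoromethyl)phenyl member's. From the gas phase to the conductor-like model of toluene the 4-(trifluoromethyl)phenyl member's barrier moves by +0.8 kcal/mol and the ethyl member's by +0.7 kcal/mol; with its sign, as the ethyl member's barrier less the 4-(trifluoromethyl)phenyl member's, the gap reads +1.4 kcal/mol and then +1.3 kcal/mol: a move of 0.1 kcal/mol. For the 148 pairs counted in this class, which 120 reactions make up, by size, the median move is 0.6 kcal/mol for a barrier and 0.1 kcal/mol for a gap, and eight gaps of ten move by 0.2 kcal/mol or less; of the 54 pairs with a called gap in the gas phase the order is the same in the conductor-like model of toluene for 48, the other way round for none and too close to call for 6; this pair is one of those counted. If a further pair of this class is in question, the gap in the gas phase stands for the gap in the conductor-like model of toluene, give or take 0.2 kcal/mol in eight cases of ten; against a gap's 0.1 kcal/mol, a barrier's own median move is 0.6 kcal/mol: twice as much or more; these numbers are on the change of medium alone, not on how true the continuum model is. This pair's gap moves by 0.1 kcal/mol, within the allowance of 0.2 kcal/mol; the order of the two holds, with the 4-(trifluoromethyl)phenyl member the lower in the gas phase as in the conductor-like model of toluene.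

How often such an estimate holds was counted on some computed cases of the class; for further cases it may hold less often.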